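All the forecaster could see were the structures as drawn, the bonds that change and the setting of the calculation; it could see none of the calculated numbers. The step as drawn is `C1CC[C@@H](C[N:8]1CCC)Nc1cc2cn[nH]c2cc1.O=C(NC)[CH2:5][Cl:9]>>CCC[N@@+:8]1([CH2:5]C(=O)NC)CCC[C@H](Nc2ccc3[nH]ncc3c2)C1.[Cl-:9]`.

What happens here is a displacement of halide from an alkyl halide by a tertiary amine.

The substrate `c1c(ccc2[nH]ncc21)N[C@H]1CCC[N:8](CCC)C1` brings a ring nitrogen, N8, that carries a propyl group and sits between two ring carbons. The chloroacetamide `[CH2:5]([Cl:9])C(NC)=O` brings the methylene carbon C5, which is bonded to Cl9 and to the amide carbonyl carbon. N8-C5 forms and C5-Cl9 breaks. In the product N8 carries a positive charge, and the second product is chloride.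

The forecaster reasoned that two neutral molecules would have to become an ion pair, with only the attraction inside the pair to pay for separating the charge. It thought the amide carbonyl beside C5 would make that carbon easier to attack from behind the C5-Cl9 bond. It expected the amide hydrogen to lean toward the departing chloride and steady it. It judged N8 to be a fairly strong nucleophile that should help carry the positive charge. Against this, it reasoned that the three carbons on N8 would make the approach somewhat awkward. The forecaster assumed an extra free-energy cost for joining two molecules into one ordered structure, and it concluded with a single figure for the barrier. The forecaster expected C5-Cl9 to be clearly stretched at the transition state, with a good deal of ionisation. It expected N8-C5 to stay somewhat long, given the groups around N8 and the activated carbon C5.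

The scale is gas-phase free energy (298 K and 1 atm, low modes treated after Grimme), from the separate molecules, unless noted. The origin of both geometries and energies is OrbMol v2 (a neural network potential).

The climb itself comes out as a barrier of 35.7 kcal/mol. On the height of the climb, the blind forecast of 30.0 kcal/mol for the barrier lies 5.7 kcal/mol under the calculated value. A single starting conformer underlies the barrier.

Next comes the geometry around C5. The attack on that carbon shows an angle N8-C5-Cl9 of 170° at the transition state.

Bond orders (Wiberg) and charges are from GFN2-xTB. The saddle point has an N8-C5 bond order of 0.36 at the saddle and a C5-Cl9 bond order of 0.49. The substrate has given up charge at the transition state, and the chloroacetamide has taken up charge at the saddle point.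

Now the lengths. The chloroacetamide in the reactants has C5-Cl9 of length 1.79 Å at the reactant end of the path. The saddle point shows a C5-Cl9 distance of 2.32 Å in the transition structure. For the carbon-chlorine bond, the guess of 2.40 Å for C5-Cl9 is 0.08 Å longer than the calculated value.

The product has an N8-C5 length of 1.52 Å at the end of the path. The saddle point shows N8-C5 at 2.03 Å at the saddle point. The guess of 2.00 Å for N8-C5 is 0.03 Å shorter than the calculated value. The potential was fitted to ωB97M-V/def2-TZVPD.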